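`O=c1o[cH:8][cH:7][cH:9][cH:2]1.CC(C)/[CH:5]=[CH:4]/[N+](=O)[O-]>>CC(C)[C@@H:5]1[C@@H:8]2OC(=O)[C@@H:2]([CH:9]=[CH:7]2)[C@H:4]1[N+](=O)[O-]`

`O=c1o[cH:8][cH:7][cH:9][cH:2]1.CC/[CH:5]=[CH:4]/[N+](=O)[O-]>>CC[C@H:5]1[C@H:8]2OC(=O)[C@H:2]([CH:9]=[CH:7]2)[C@@H:4]1[N+](=O)[O-]`

One class holds both reactions shown: taken from left to right as drawn, either one is a Diels-Alder reaction of a 2-pyrone with an alkene.

The single change between the two reactions is the group on C5: an isopropyl group in the isopropyl member, an ethyl group in the ethyl member. The carbon attached to C5 carries two methyl groups in the isopropyl member and one methyl group in the ethyl member. The left-hand side of each member holds two molecules. One is the pyrone, a ring that holds an oxygen atom and, next to it, a carbon bearing a carbonyl group. From that carbonyl carbon the ring runs through C2, C9, C7 and C8 back to the oxygen. The other molecule is an alkene with a nitro group on C4 and the varied group on C5. The right-hand side of each member is one molecule, a bridged bicyclic lactone. In both members, two bonds form: C2-C4 and C8-C5. C4-C5 drops to a single bond, as do C2-C9 and C7-C8, and C9-C7 rises to a double bond. On the left-hand side the varied group sits on C5, an alkene carbon and an atom whose bonds change. On the right-hand side it sits on the same atom, now a ring carbon bonded to both C4 and C8.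

Reactants and products keep the structures optimised at B3LYP-D3(BJ)/def2-SVP, at whichever level their energy is computed; a reaction energy is, for both members, the difference between the separate, relaxed molecules of the two sides, left-hand side subtracted from right-hand side; lower means further towards the negative; at 1.0 kcal/mol or less apart, two reaction energies are too close to call; gas phase and electronic energy are common to the four reaction energies.

Taken at B3LYP/def2-SVP, the reaction energy is -13.5 kcal/mol in the isopropyl member's case and -14.7 kcal/mol in the ethyl member's; the difference comes to 1.2 kcal/mol, and the lower value belongs to the ethyl member.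

At B3LYP-D3(BJ)/def2-SVP the reaction energy of the isopropyl member is -24.8 kcal/mol and that of the ethyl member -25.3 kcal/mol, 0.5 kcal/mol from each other: no lower member is named.

The difference, the ethyl member's reaction energy less the isopropyl member's, is what a formal exchange would cost or give: the ethyl member's reaction forwards together with the isopropyl member's backwards.

On going from B3LYP/def2-SVP to B3LYP-D3(BJ)/def2-SVP the reaction energy of the isopropyl member shifts by -11.3 kcal/mol, the one of the ethyl member by -10.6 kcal/mol: the difference goes from -1.2 kcal/mol to -0.5 kcal/mol, a change of 0.7 kcal/mol.

For 178 pairs from 125 reactions of the class, one reaction energy shifts by 9.7 kcal/mol and a pair's difference by 0.7 kcal/mol (median sizes); in eight pairs out of ten the difference changes by 1.2 kcal/mol at most; for the 131 pairs that can be ranked at B3LYP/def2-SVP, the ranking at B3LYP-D3(BJ)/def2-SVP is the same in 112, reversed in none and too close to call in 19; this pair was itself counted.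

If a further pair from the class is to be judged, no correction is applied: the difference at B3LYP/def2-SVP is taken over at B3LYP-D3(BJ)/def2-SVP, and eight times out of ten that misses by 1.2 kcal/mol or less; of the 131 ranked pairs the ranking survives in 112; single reaction energies are shifted at least twice as much, 9.7 kcal/mol against 0.7 kcal/mol in the median; the counts compare one setting with the other and give no verdict on either level.

Held against that rule, this pair's difference changes by 0.7 kcal/mol, within the rule's 1.2 kcal/mol; and a ranking is possible at B3LYP/def2-SVP (the ethyl member lower) but not at B3LYP-D3(BJ)/def2-SVP.

How often such an estimate holds was counted on some computed cases of the class; for further cases it may hold less often.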